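`[BH3-:8][NH3+:7].COc1cccc([C:1](C(F)F)=[O:9])c1>>[BH2:8][NH2:7].COc1cccc([C@H:1](C(F)F)[OH:9])c1`

`[BH3-:8][NH3+:7].COc1ccccc1[C:1](C(F)F)=[O:9]>>[BH2:8][NH2:7].COc1ccccc1[C@@H:1](C(F)F)[OH:9]`

Taken from left to right as drawn, the one reaction is a transfer of two hydrogens from an amine borane to a carbonyl group and so is the other.

The 3-methoxyphenyl member and the 2-methoxyphenyl member differ in a single feature: the ring position of the methoxy group. On the left-hand side of each reaction stand two molecules, the amine borane and an aryl ketone. In the amine borane, B8 carries H8 and N7 carries H7, with a formal negative charge on B8 and a formal positive charge on N7. In the ketone, C1 is joined to O9 by a double bond and carries the difluoromethyl group and the ring. On the right-hand side stand two neutral molecules, a boron-nitrogen compound and a secondary alcohol. The changes of bonding are the same in both members. Two bonds are new, H8-C1 and H7-O9, so that C1 carries the former H8 and O9 carries the former H7. Two bonds are gone, B8-H8 and H7-N7. C1-O9 drops to a single bond, and the formal charges on B8 and N7 are gone. The methoxy group stands on the same ring carbon on both sides of a reaction. In the 2-methoxyphenyl member, that ring carbon is adjacent to the ring carbon bound to C1. In the 3-methoxyphenyl member, one ring carbon lies between the two. In neither member does the group stand on an atom whose bonds change, or on a neighbour of such an atom.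

Reaction energies are ranked with their signs, the more negative being the lower, and not ranked at 1.0 kcal/mol or less apart; either member's reaction energy is a difference between the separate, relaxed molecules of the two sides: right-hand side less left-hand side; the reaction energies compared come from the single level B3LYP-D3(BJ)/def2-SVP, for the gas phase; the four numbers rest on the structures optimised at B3LYP-D3(BJ)/def2-SVP, on which the harmonic frequencies are computed at the same level; in the free energies the temperature is 298.15 K and each molecule is an ideal gas at 1 atm. The reaction energies in electronic energy are -22.0 kcal/mol (the 3-methoxyphenyl member) and -25.3 kcal/mol (the 2-methoxyphenyl member); the two differ by 3.3 kcal/mol, with the 2-methoxyphenyl member the lower. In free energy the 3-methoxyphenyl member shows a reaction energy of -20.5 kcal/mol, the 2-methoxyphenyl member one of -23.5 kcal/mol: a difference of 3.0 kcal/mol, and the 2-methoxyphenyl member lies lower. The difference, the 2-methoxyphenyl member's reaction energy less the 3-methoxyphenyl member's, is itself a reaction energy: that of a formal exchange, the 2-methoxyphenyl member's reaction run forwards and the 3-methoxyphenyl member's run backwards. From electronic energy to free energy, +1.5 kcal/mol is the shift of the 3-methoxyphenyl member's reaction energy and +1.8 kcal/mol that of the 2-methoxyphenyl member's; the difference between the two changes by 0.3 kcal/mol, from -3.3 kcal/mol to -3.0 kcal/mol. In this class, where 271 pairs of 249 reactions are counted, a reaction energy shifts by 2.0 kcal/mol in the median, a difference by 0.4 kcal/mol (sizes only); eight in ten differences change by 0.8 kcal/mol at most; a lower member can be named in electronic energy in 198 pairs: in free energy the same member is lower in 184, the other in none, and the call is too close in 14; this pair was itself counted. If the pair is a new one of this class, the difference in electronic energy is kept as the estimate in free energy, with 0.8 kcal/mol either way covering eight cases out of ten; in 184 of the 198 ranked pairs the lower member stays the same; the 0.4 kcal/mol of a difference compares with 2.0 kcal/mol for a reaction energy on its own: at least double; agreement between the two settings is counted; the accuracy of the harmonic treatment is a separate matter. This pair's own difference changes by 0.3 kcal/mol between the two settings, within the rule's 0.8 kcal/mol; the ranking is the same both times: the 2-methoxyphenyl member lies lower in electronic energy and in free energy.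

How often such an estimate holds was counted on some computed cases of the class; for further cases it may hold less often.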